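`FC(F)(F)[C:7]([CH:8]=[CH2:1])=[CH2:2].C[C:4]([N+](=O)[O-])=[CH2:6]`

The trifluoromethyl group sits on C7, an inner carbon of the diene `FC(F)(F)[C:7]([CH:8]=[CH2:1])=[CH2:2]`, and C7 is double-bonded to the methylene end C2. The other inner carbon, C8, carries one hydrogen and is double-bonded to the second methylene end, C1. So both reacting ends of the diene are plain methylene carbons, and the trifluoromethyl group stands right next to C2. On the alkene `C[C:4]([N+](=O)[O-])=[CH2:6]`, C4 carries a nitro group and a methyl group, and its partner C6 is a plain methylene carbon with two hydrogens. Both molecules are open chains and both are neutral overall; the nitro group is drawn with a positive nitrogen and a negative oxygen.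

The whole change, as drawn: `FC(F)(F)[C:7]([CH:8]=[CH2:1])=[CH2:2].C[C:4]([N+](=O)[O-])=[CH2:6]>>C[C@:4]1([N+](=O)[O-])[CH2:2][C:7](C(F)(F)F)=[CH:8][CH2:1][CH2:6]1`. Two new carbon-carbon bonds join the molecules: C1-C6 forms and C2-C4 forms. In the same step, C6-C4 drops to a single bond, C7-C2 drops to a single bond, C1-C8 drops to a single bond, and C8-C7 rises to a double bond. At the transition state the reacting atoms form a ring of six atoms, and the path is endo.

The product `C[C@@:4]1([N+](=O)[O-])[CH2:6][CH2:1][CH:8]=[C:7](C(F)(F)F)[CH2:2]1` is a six-membered carbon ring, and going round it gives C4, C2, C7, C8, C1, C6. C4 is now a ring carbon with four carbon or nitrogen neighbours: the nitro group, the methyl group, C2 and C6. It is drawn as a single enantiomer. The trifluoromethyl group stays on C7, which now carries the ring's one double bond, to C8. C2 is a ring methylene between C4 and C7, so the carbon with the nitro group and the carbon with the trifluoromethyl group stand one ring atom apart. Round the other way, C6 and C1 are neighbouring methylene carbons linking C4 to C8.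

A card of this reaction's class is counted over 43 reactions that we have computed ourselves, each with a path that joins its two ends; each is, as drawn, a Diels-Alder reaction; all of them are computed here along the path that puts the dienophile's carbonyl, cyano or nitro group endo (under the diene, towards its two inner carbons) and places the carbon that bears it 1,3 to the diene's substituted carbon on the new ring, and pair a 2-substituted open-chain diene with a 1,1-disubstituted alkene. Energies are electronic energies at ωB97M-V/def2-TZVP//B3LYP-D3(BJ)/def2-SVP in the gas phase; a barrier counts from the separated molecules. The card's barriers have a median of 16.9 kcal/mol; eight of ten lie between 14.4 kcal/mol and 19.2 kcal/mol. The card's test on itself: each member is left out in turn and given the median of the others; the mean absolute error is 1.6 kcal/mol, and 63% of the estimates lie within two kcal/mol. Made without this reaction, the estimate is 17.0 kcal/mol. Computed for this reaction itself, the barrier is 16.8 kcal/mol. Among the card's barriers this one lies inside the span that holds eight of ten. The estimate came out 0.2 kcal/mol too high, a miss smaller than the card's mean error of 1.6 kcal/mol. At the saddle point, for C1-C6 the card's middle eight tenths run from 1.98 Å to 2.11 Å, the card's estimate is 2.04 Å, the calculated length 2.15 Å; for C2-C4 the card's middle eight tenths run from 2.44 Å to 2.68 Å, the card's estimate is 2.56 Å, the calculated length 2.44 Å. By how far its bonds have changed, this is an early transition state.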